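What changes, atom by atom, when this nitrile sulfide meets this aldehyde?

Let us take it slowly and look at the groups around the reacting atoms, one molecule at a time. In `C[C:7]#[N+:8][S-:5]` a methyl group sits on C7, C7 is triply bonded to N8, N8 carries a formal positive charge, and S5, at the end of the chain, carries a formal negative charge. In `c1coc([CH:2]=[O:9])n1` the carbonyl carbon C2 bears one hydrogen and an oxazole ring, joined through the ring carbon that lies between the ring oxygen and the ring nitrogen; O9 is the carbonyl oxygen. The other side of the arrow holds a single molecule, `C[C:7]1=[N:8][S:5][C@H:2](c2ncco2)[O:9]1`. As drawn, from left to right, this step is a 1,3-dipolar cycloaddition of a nitrile sulfide to a carbonyl group.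

Now compare the two sides. C7-O9 and S5-C2 are the two new bonds. O9-C2 drops to a single bond, and C7-N8, triple on the left, is drawn double on the right. The atoms C7, N8, S5, C2 and O9 make up a five-membered ring that carries no formal charge as drawn. In that ring, C2 has four different neighbours: S5, O9, a hydrogen and the oxazole ring. It is drawn as a stereocentre with one configuration.

Each reaction energy is taken between the separate, relaxed molecules of the two sides; the comparison is of electronic energies in the gas phase; one set of geometries, optimised at B3LYP-D3(BJ)/def2-SVP, serves both levels. For this step the calculation gives a reaction energy of -26.5 kcal/mol at B3LYP/def2-SVP and of -32.5 kcal/mol at B3LYP-D3(BJ)/def2-SVP; that is a shift of -6.0 kcal/mol. Among the 63 steps counted for this class, the same change of level shifts the reaction energy by -7.3 kcal/mol in the median, by -9.4 kcal/mol to -5.6 kcal/mol in eight of ten; among those counted, this step lies inside that span. For a further step in this class, take 7.3 kcal/mol off its reaction energy at B3LYP/def2-SVP to estimate the one at B3LYP-D3(BJ)/def2-SVP, allowing 2.1 kcal/mol, as far as that span reaches from the median; such a margin covers the move from one level to the other and says nothing of the error left at the second. Worked on this step, -26.5 kcal/mol less 7.3 kcal/mol makes -33.8 kcal/mol, where B3LYP-D3(BJ)/def2-SVP gives -32.5 kcal/mol; the difference, 1.3 kcal/mol, is inside the margin. B3LYP-D3(BJ)/def2-SVP puts this step's reaction energy too high: on the same geometries ωB97M-V/def2-TZVP gives -40.8 kcal/mol.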